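Two new carbon-carbon bonds have to be made between the diene `Br[C:3]([CH:8]=[CH2:9])=[CH2:6]` and the alkene `C[C:4]([N+](=O)[O-])=[CH2:5]`, and they link the diene's end carbons, C9 and C6, to the alkene carbons C4 and C5. On each path C8-C3 rises to a double bond, while C9-C8, C3-C6 and C4-C5 each drop to a single bond. Bromine stays on C3, and the methyl and nitro groups stay on C4; the bonds to these substituents are absent from the list of changes. The fork lies in the pairing of the ends. On the meta paths C9-C5 and C6-C4 form, which gives `C[C@@:4]1([N+](=O)[O-])[CH2:5][CH2:9][CH:8]=[C:3](Br)[CH2:6]1`, where C6 stands between C3 and C4. On the para paths C9-C4 and C6-C5 form, which gives `C[C@@:4]1([N+](=O)[O-])[CH2:9][CH:8]=[C:3](Br)[CH2:6][CH2:5]1`, where C3 and C4 stand opposite each other in the six-membered ring. In both products C5, C6 and C9 are methylene carbons, and C8 shares the ring's one double bond with C3. Each pairing goes by two names, exo and endo, with the same bonds changing under both, and at every transition state the reacting atoms form a ring of six atoms. Four rival paths thus start from one pair of molecules. How far has each new bond come at its transition state? How high is each barrier, and do the pairing or the name separate the paths?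

Bond orders are Wiberg bond orders in the IAO basis and charges are IAO charges, at B3LYP-D3(BJ)/def2-SVP. Start with the exo meta path. C9-C5 has made 41% of its change in bond order at the transition state of the exo meta path, and C6-C4 has made 25% of its change in bond order. Next comes the height of this saddle point. The level is ωB97M-V/def2-TZVP//B3LYP-D3(BJ)/def2-SVP in the gas phase and the energies are given in electronic energy, unless something else is named; a barrier is counted from the separated molecules. The calculation assigns this structure a barrier of 17.6 kcal/mol in electronic energy above the separated molecules at ωB97M-V/def2-TZVP//B3LYP-D3(BJ)/def2-SVP in the gas phase on the exo meta path.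

Now the endo meta path, with the same two new bonds. C9-C5 has made 41% of its change in bond order at the transition state of the endo meta path, and C6-C4 has made 24% of its change in bond order. This saddle point has a barrier of 18.5 kcal/mol in electronic energy above the separated molecules at ωB97M-V/def2-TZVP//B3LYP-D3(BJ)/def2-SVP in the gas phase on the endo meta path.

The exo para path joins C9 to C4 and C6 to C5. C9-C4 has made 22% of its change in bond order at the transition state of the exo para path, and C6-C5 has made 44% of its change in bond order. Its saddle point shows a barrier of 17.1 kcal/mol in electronic energy above the separated molecules at ωB97M-V/def2-TZVP//B3LYP-D3(BJ)/def2-SVP in the gas phase on the exo para path.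

Then comes the endo para path, again with these two new bonds. C9-C4 has made 22% of its change in bond order at the transition state of the endo para path, and C6-C5 has made 44% of its change in bond order. The optimised structure here comes to a barrier of 17.4 kcal/mol in electronic energy above the separated molecules at ωB97M-V/def2-TZVP//B3LYP-D3(BJ)/def2-SVP in the gas phase on the endo para path.

Do the two para paths separate? The barrier in electronic energy above the separated molecules at ωB97M-V/def2-TZVP//B3LYP-D3(BJ)/def2-SVP in the gas phase of the endo para path and that of the exo para path lie 0.3 kcal/mol apart, which counts as about the same, and the exo para path and the endo para path lie too close to name a winner. What happens across the two pairings under one name? Under the name exo, the barrier in electronic energy above the separated molecules at ωB97M-V/def2-TZVP//B3LYP-D3(BJ)/def2-SVP in the gas phase on the exo meta path, 17.6 kcal/mol, and that on the exo para path, 17.1 kcal/mol, are about the same. Under the name endo, the barrier in electronic energy above the separated molecules at ωB97M-V/def2-TZVP//B3LYP-D3(BJ)/def2-SVP in the gas phase on the endo meta path, 18.5 kcal/mol, is higher than that on the endo para path, 17.4 kcal/mol. How wide is the series as a whole? Its barriers span a range of 1.4 kcal/mol between the lowest and the highest value of the barrier in electronic energy above the separated molecules at ωB97M-V/def2-TZVP//B3LYP-D3(BJ)/def2-SVP in the gas phase in the series.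

How evenly do the two new bonds grow at these saddle points? For the para pairing, at the transition state of the exo para path, C9-C4 is less advanced than C6-C5, and at the transition state of the endo para path, C9-C4 is less advanced than C6-C5. On the meta side, at the transition state of the endo meta path, C6-C4 is less advanced than C9-C5. Where on the way to the products do the four saddle points stand? The transition state is early in all four paths. And the products themselves? In rising order of the reaction energy in electronic energy between the separate, relaxed molecules of the two sides at ωB97M-V/def2-TZVP//B3LYP-D3(BJ)/def2-SVP in the gas phase: the endo para path, -50.9 kcal/mol, and the exo para path, -50.9 kcal/mol, and the exo meta path, -50.7 kcal/mol, and the endo meta path, -50.6 kcal/mol, about the same.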